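Which bonds change in `[CH:1]#[N+:9][O-:2].C/[CH:3]=[N:4]/C>>C[C@@H:3]1[O:2][N:9]=[CH:1][N:4]1C`, and what barrier does the step have?

The bonds to be made are C1-N4 and O2-C3, and what gives way on the other side is multiple bonding. The step drawn here, read from left to right, is a 1,3-dipolar cycloaddition of a nitrile oxide to an imine. The nitrile oxide `[CH:1]#[N+:9][O-:2]` is a chain of three heavy atoms: C1, which bears one hydrogen, is triply bonded to N9, N9 carries a formal positive charge, and O2 at the other end carries a formal negative charge. The imine `C/[CH:3]=[N:4]/C` has C3, with a methyl group and a hydrogen, double-bonded to N4, which bears the second methyl group. N4-C3 drops to a single bond, and C1-N9 is drawn double in the product `C[C@@H:3]1[O:2][N:9]=[CH:1][N:4]1C`. The formal charges on N9 and O2 are gone there, and the drawn ring has five atoms: C3, O2, N9, C1 and N4. C3 is a stereocentre in the product, drawn with one configuration.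

The geometries are those optimised in the gas phase, and a solvent model enters by single-point energies on them; barriers are told in electronic energy, at B3LYP-D3(BJ)/def2-SVP; the zero of every barrier is the separated molecules. The barrier of this step is 9.1 kcal/mol in the gas phase, 10.6 kcal/mol in a conductor-like polarizable continuum model of acetonitrile: a change of +1.5 kcal/mol. In the class as counted, 73 steps, the shift of the barrier has +2.2 kcal/mol as its median and +0.6 kcal/mol to +3.2 kcal/mol as the span of eight in ten; this step is one of the counted; it lies within that span. For a further step that belongs to this class, the class's rule gives that step's barrier in the conductor-like model of acetonitrile as the one in the gas phase plus 2.2 kcal/mol, in most cases within 1.6 kcal/mol, the farthest that the span runs from its median; the margin speaks of the shift alone and leaves open whether the continuum model is right; with 1.6 kcal/mol of margin on 2.2 kcal/mol, eight cases of ten share the sign of the shift, while its size runs from +0.6 kcal/mol to +3.2 kcal/mol. Carried out on this step, the rule gives 9.1 kcal/mol plus 2.2 kcal/mol, that is 11.3 kcal/mol; computed in the conductor-like model of acetonitrile, the barrier is 10.6 kcal/mol, and that leaves 0.7 kcal/mol, inside the margin; had nothing been added, 1.5 kcal/mol would lie between the two.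

How often such an estimate holds was counted on some computed cases of the class; for further cases it may hold less often.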